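The forecaster had before it only the two drawn structures, the list of bonds that change, and the question asked; no computed geometry and no energy was in view. The reactant is `C[CH:9](C)[C:1](=O)[CH:7]=[C:3]=N` and the product is `[H]/N=[C:3](\[CH:7]=[C:1]=O)[CH:9](C)C`. Read off the drawings, the isopropyl carbon C9 leaves the carbonyl carbon C1 and arrives at C3, the carbon that carries the nitrogen: C9-C1 breaks and C9-C3 forms. C7 links C1 and C3 on both sides of the arrow, so the reacting atoms C9, C1, C7 and C3 close a ring of four atoms at the transition state.

From these structures the forecaster reasoned that the migrating carbon would bridge the two termini in one continuous movement. It reasoned that a secondary alkyl carbon has no lone pair to bridge with, so that the shift should cost more than that of a migrating group with a heteroatom. The forecaster argued that branching at C9 should help to carry partial positive charge at the bridging centre, and it expected this to keep the barrier within reach. Reactant and product were thought to be close analogues, so the forecaster expected a nearly thermoneutral step. The forecaster concluded that the saddle point should then be central, with two partial bonds stretched to nearly equal lengths. It guessed that the forming bond would be slightly the longer one, since C3 was thought to be more reluctant to accept the alkyl group than C1 to release it.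

The geometry of the saddle point comes before any energy. In the optimised reactant the bond to be given up appears as C9-C1 measuring 1.53 Å at the reactant end of the path. The calculation then locates C9-C1 measuring 2.02 Å at the transition state. On this breaking bond, the forecast of 2.03 Å for C9-C1 is 0.01 Å longer than the calculated value and counts as a hit. The other contact of the migrating carbon is found as C9-C3 measuring 2.11 Å, against C9-C3 measuring 1.52 Å at the product end of the path. The blind forecast of 2.12 Å for C9-C3 at the transition state is 0.01 Å longer than the calculated value and counts as a hit.

How far the electronic reorganisation has come is a separate question from the distances, and it needs a definition: by bond order is meant the Wiberg bond order in the IAO basis, by charge the IAO charge, at B3LYP-D3(BJ)/def2-SVP. The computed saddle point shows a C9-C1 bond order of 0.41 at the transition state and a C9-C3 bond order of 0.38. The backbone of the ring takes part as well, with a C1-C7 bond order of 1.38 and a C7-C3 bond order of 1.27. Averaged over the migration itself, the two forming and breaking bonds have made 47% of their change in bond order on average. As to where the saddle point lies along the path, the blind forecast that the transition state would be central holds: the saddle point is central.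

There remains the height of the saddle point. A convention applies to the energies: what follows is electronic energy at M06-2X/def2-TZVP on geometries from B3LYP-D3(BJ)/def2-SVP in the gas phase wherever nothing else is named, with each barrier counted from the minimum at the reactant end of the path. Between the two isomers the calculation gives a reaction energy of -1.8 kcal/mol in electronic energy between the minima at the two ends of the path at M06-2X/def2-TZVP//B3LYP-D3(BJ)/def2-SVP in the gas phase. The climb to the four-atom ring comes out as a 67.3 kcal/mol barrier in electronic energy above the minimum at the reactant end of the path at M06-2X/def2-TZVP//B3LYP-D3(BJ)/def2-SVP in the gas phase. Concerning that height, the blind forecast of 32.0 kcal/mol for the barrier in electronic energy above the minimum at the reactant end of the path at M06-2X/def2-TZVP//B3LYP-D3(BJ)/def2-SVP in the gas phase lies 35.3 kcal/mol under the calculated value.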